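Notes to self: one saddle point, several numbers called "the barrier", so pin down which is which. Start with the drawing: `CCO/[C:4](=[C:2](\C)[N-:1][N+:3]#[C:7]C)[CH3:5]>>CCO[C:4](/[C:2](C)=[N:1]\[N:3]=[CH:7]\C)=[CH2:5]`.

On the left, C4 carries the ethoxy group and the methyl carbon C5, and C4 is double-bonded to C2. C2 carries a methyl group and N1. N1 is joined to N3, and N3 is triply bonded to C7, which carries the remaining methyl group. N1 bears the formal minus charge and N3 the formal plus charge. H5 sits on C5 on the left and on C7 on the right: the H5-C7 bond forms and the H5-C5 bond breaks. C5-C4 rises to a double bond, C2-N1 rises to a double bond, and C4-C2 drops to a single bond. On the right, C5 is a methylene end, and N3-C7 is drawn double. As drawn, from left to right, this step is a [1,6] shift of hydrogen from a methyl group, cis to the dipole on the far carbon of the vinyl group, to the nitrile carbon of an N-vinyl nitrile imine, giving an azine. This shift is one of two rival steps of this nitrile imine, and this calculation does not show it to beat the other, ring closure to a 4H-pyrazole.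

How high is the saddle point above the reactant? How far does that figure move when the kind of energy changes, and when the level changes? Where does the step end up?

Convention for these notes: unless something else is named, barriers are counted from the minimum at the reactant end of the path and given in electronic energy, in the gas phase, at ωB97M-V/def2-TZVP//B3LYP-D3(BJ)/def2-SVP. The saddle point comes with a barrier of 20.3 kcal/mol above the minimum at the reactant end of the path, in electronic energy at ωB97M-V/def2-TZVP//B3LYP-D3(BJ)/def2-SVP in the gas phase.

Now walk through the kinds of energy. Next on the ladder comes a barrier of 17.6 kcal/mol above the minimum at the reactant end of the path, in electronic energy with zero-point energy at ωB97M-V/def2-TZVP//B3LYP-D3(BJ)/def2-SVP in the gas phase. Then comes a barrier of 16.7 kcal/mol above the minimum at the reactant end of the path, in enthalpy at ωB97M-V/def2-TZVP//B3LYP-D3(BJ)/def2-SVP in the gas phase. Free energy brings a barrier of 19.0 kcal/mol above the minimum at the reactant end of the path, in free energy (harmonic, 1 atm) at ωB97M-V/def2-TZVP//B3LYP-D3(BJ)/def2-SVP in the gas phase. Switching the treatment of the low modes brings a barrier of 18.7 kcal/mol above the minimum at the reactant end of the path, in free energy (low modes after Grimme, 1 atm) at ωB97M-V/def2-TZVP//B3LYP-D3(BJ)/def2-SVP in the gas phase.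

A standard state is the reference concentration or pressure of each species to which a free energy is tied. Switching the standard state brings a barrier of 19.0 kcal/mol above the minimum at the reactant end of the path, in free energy (harmonic, 1 M) at ωB97M-V/def2-TZVP//B3LYP-D3(BJ)/def2-SVP in the gas phase. Both switches at once bring a barrier of 18.7 kcal/mol above the minimum at the reactant end of the path, in free energy (low modes after Grimme, 1 M) at ωB97M-V/def2-TZVP//B3LYP-D3(BJ)/def2-SVP in the gas phase.

Now keep the structures and swap the level. On the geometries optimised at B3LYP-D3(BJ)/def2-SVP, the saddle point's and those of the minima on both sides, the barrier in electronic energy above the minimum at the reactant end of the path in the gas phase comes to 17.0 kcal/mol at B3LYP-D3(BJ)/def2-SVP, 16.2 kcal/mol at B3LYP-D3(BJ)/6-31G(d), 17.8 kcal/mol at B3LYP-D3(BJ)/def2-TZVP, 21.0 kcal/mol at M06-2X/6-311+G(d,p) and 20.3 kcal/mol at ωB97M-V/def2-TZVP.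

Take the comparisons one at a time, each against the level of the geometry. Set against B3LYP-D3(BJ)/def2-SVP, B3LYP-D3(BJ)/6-31G(d)//B3LYP-D3(BJ)/def2-SVP moves the barrier, counted from the minimum at the reactant end of the path, by 0.8 kcal/mol: the two values count as about the same; both barriers are in electronic energy in the gas phase. One more comparison of the same sort: set against B3LYP-D3(BJ)/def2-SVP, B3LYP-D3(BJ)/def2-TZVP//B3LYP-D3(BJ)/def2-SVP moves the barrier, counted from the minimum at the reactant end of the path, by 0.8 kcal/mol: the two values count as about the same; both barriers are in electronic energy in the gas phase. And the remaining one: set against B3LYP-D3(BJ)/def2-SVP, M06-2X/6-311+G(d,p)//B3LYP-D3(BJ)/def2-SVP raises the barrier, counted from the minimum at the reactant end of the path, by 4.0 kcal/mol; both barriers are in electronic energy in the gas phase.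

Where does the step lead? The path ends with a reaction energy of -25.1 kcal/mol between the minima at the two ends of the path, in electronic energy at B3LYP-D3(BJ)/def2-SVP in the gas phase. The step shows a reaction energy of -31.9 kcal/mol between the minima at the two ends of the path, in electronic energy at ωB97M-V/def2-TZVP//B3LYP-D3(BJ)/def2-SVP in the gas phase.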